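Which bonds have to be made and which broken in `COC[CH:5]=[CH2:9].Fc1cc(F)cc([C:4](=[O:7])[O:2][OH:3])c1>>COC[C@H:5]1[CH2:9][O:3]1.Fc1cc(F)cc([C:4]([OH:7])=[O:2])c1`?

As drawn, from left to right, this step is an epoxidation of an alkene by a peracid (the Prilezhaev reaction).

What are the two molecules? One is an alkene with its carbon-carbon double bond, C9-C5, at the end of a short chain. C9 is the methylene end and bears two hydrogens. C5 bears one hydrogen and a methoxymethyl group. The other molecule is the peracid. C4 carries a double bond to O7 and a single bond to O2, O2 is joined to O3, and O3 bears H3. C4 also stands on a benzene ring with two fluorine atoms, each meta to C4 and meta to the other.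

Which bonds form? Three do. C9-O3 and C5-O3 join O3 to both alkene carbons, and H3-O7 places the hydrogen on the carbonyl oxygen of the peracid.

Which bonds break? Two do: O3-O2, the oxygen-oxygen bond, and O3-H3. O3 keeps neither of the bonds it had in the peracid.

Which bonds stay but change their order? C9-C5 drops to a single bond. C4-O7 drops to a single bond. O2-C4 rises to a double bond.

What is new in the products? One product has a three-membered ring of C5, C9 and O3, an epoxide. C5 is now a stereocentre, drawn in one configuration. The other product is a carboxylic acid, in which C4 bears O2 as its carbonyl oxygen and O7 as a hydroxyl group carrying the former H3.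

Barriers from the separated molecules, in electronic energy, in the gas phase, on geometries optimised at B3LYP-D3(BJ)/def2-SVP. 13.8 kcal/mol at B3LYP/def2-SVP, 8.8 kcal/mol at B3LYP-D3(BJ)/def2-SVP: this step's barrier moves by -5.0 kcal/mol between the two. Its class, 149 steps computed alike, has a median of -4.3 kcal/mol for that change, with eight of ten from -5.4 kcal/mol to -3.5 kcal/mol: this step lies inside that span. The barrier at B3LYP/def2-SVP with the class's median added came within 1.1 kcal/mol of the barrier at B3LYP-D3(BJ)/def2-SVP in eight of ten or more of these steps: allow for as much on a next step of the class. Tried on this step: 9.5 kcal/mol expected, 8.8 kcal/mol found at B3LYP-D3(BJ)/def2-SVP: off by 0.7 kcal/mol, inside the allowance.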